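`Br[C:1]#[N+:5][O-:8].COC[C:9]#[N:4]`

Notes to self on this step. The ring to keep in view has five atoms: C1, N5, O8, C9 and N4. Three of them come from one molecule and two from the other. The reaction as drawn: `Br[C:1]#[N+:5][O-:8].COC[C:9]#[N:4]>>COC[c:9]1[o:8][n:5][c:1](Br)[n:4]1`. The step drawn here, read from left to right, is a 1,3-dipolar cycloaddition of a nitrile oxide to a cyano group.

Left side, atom by atom. In `Br[C:1]#[N+:5][O-:8]` the chain runs from bromine to C1, then to N5, then to O8. C1 and N5 are joined by a triple bond, N5 carries the formal plus charge and O8 the formal minus charge. In `COC[C:9]#[N:4]` a methoxy group is bonded to a methylene carbon, that carbon is bonded to C9, and C9 is joined to N4 by a triple bond.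

Right side. `COC[c:9]1[o:8][n:5][c:1](Br)[n:4]1` has one ring of five atoms, in the order C9, O8, N5, C1, N4 and back to C9. Bromine stays on C1, and the methoxymethyl group stays on C9. Two bonds form: C1-N4 joins the carbon that holds bromine to the cyano nitrogen, and O8-C9 joins the oxygen to the cyano carbon. C1-N5 and N4-C9 are triple bonds on the left and ring bonds on the right.

The drawing leaves the energy open, along with the bond orders on the way. The bond orders are of Wiberg's kind, in the IAO basis. What follows is electronic energy at B3LYP-D3(BJ)/def2-SVP in the gas phase, with each barrier counted from the complex of the two partners, wherever nothing else is named.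

The two distances to watch are C1-N4 and O8-C9. At 25% of the stretch of the path in which the bonds change, the electronic energy at B3LYP-D3(BJ)/def2-SVP in the gas phase is 14.1 kcal/mol above the complex of the two partners, with C1-N4 at 2.10 Å (bond order 0.25), O8-C9 at 2.27 Å (0.18).

Where does the transition state lie? The transition state comes at 29% of the stretch of the path in which the bonds change.

How high is it? The calculation gives a barrier of 14.3 kcal/mol at B3LYP-D3(BJ)/def2-SVP in the gas phase, in electronic energy, above the complex of the two partners. Right beside it stands a barrier of 16.4 kcal/mol at ωB97M-V/def2-TZVP//B3LYP-D3(BJ)/def2-SVP in the gas phase, in electronic energy, above the complex of the two partners.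

How far have the two forming bonds come at the transition state, going by their bond orders? Early or late is judged here by the bond orders: on average the two forming bonds have come 21% of their way at the transition state (early under 40%, late over 60%), which makes it early; the place on the way, in per cent of the stretch, is a second measure. The path runs in one stage.

Back to the pairs C1 and N4, O8 and C9. At 52% of the stretch of the path in which the bonds change, the electronic energy at B3LYP-D3(BJ)/def2-SVP in the gas phase is 6.5 kcal/mol above the complex of the two partners, with C1-N4 at 1.77 Å (bond order 0.67), O8-C9 at 2.02 Å (0.44). At 52% of that stretch the path is not yet at its end: the energy there lies 59.2 kcal/mol above the minimum at the product end of the path. For the step as a whole, the calculation finds a reaction energy of -52.7 kcal/mol at B3LYP-D3(BJ)/def2-SVP in the gas phase, in electronic energy, between the minima at the two ends of the path.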